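How high is the barrier of this rearrangement, and which of the numbers I keep seeing is the barrier?

Start with the bonds in the step as drawn, `Clc1ccccc1[C@H:9]([CH:3]=[CH2:5])[O:1][C:8](C(Cl)(Cl)Cl)=[NH:2]>>Clc1ccccc1/[CH:9]=[CH:3]\[CH2:5][NH:2][C:8](C(Cl)(Cl)Cl)=[O:1]`: N2-C5 has to form and O1-C9 has to break. The drawn structures show more. C8-O1 rises to a double bond and N2-C8 drops to a single bond, while C9-C3 rises to a double bond and C3-C5 drops to a single bond. Walk along O1, C8, N2, C5, C3 and C9 and you have the ring of six reacting atoms, which forms a chair at the transition state in the calculation.

As drawn, from left to right, this step is a [3,3]-sigmatropic rearrangement of an allylic imidate to an amide (the Overman type).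

Your question splits in two. How high does the saddle point stand over the reactant? And how does that height move as we pass from one kind of energy to the next? One saddle point can be quoted as several correct numbers, so we fix a convention before we quote any of them: energies are given in electronic energy at ωB97M-V/def2-TZVP//B3LYP-D3(BJ)/def2-SVP in the gas phase, unless something else is named, and a barrier is counted from the reactant at its lowest located minimum.

The starting rung is the bare electronic energy, where the step faces a 37.8 kcal/mol barrier in electronic energy above the reactant at its lowest located minimum at ωB97M-V/def2-TZVP//B3LYP-D3(BJ)/def2-SVP in the gas phase. With zero-point energy included, the calculation has a 36.7 kcal/mol barrier in electronic energy with zero-point energy above the reactant at its lowest located minimum at ωB97M-V/def2-TZVP//B3LYP-D3(BJ)/def2-SVP in the gas phase. Put as a shift, going from electronic energy to electronic energy with zero-point energy at B3LYP-D3(BJ)/def2-SVP in the gas phase lowers the barrier, counted from the reactant at its lowest located minimum, by 1.1 kcal/mol.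

The next rung is enthalpy, which brings us to a 36.2 kcal/mol barrier in enthalpy above the reactant at its lowest located minimum at ωB97M-V/def2-TZVP//B3LYP-D3(BJ)/def2-SVP in the gas phase. Seen as a shift, going from electronic energy to enthalpy at B3LYP-D3(BJ)/def2-SVP in the gas phase lowers the barrier, counted from the reactant at its lowest located minimum, by 1.6 kcal/mol.

Now the quantity you will meet most often in rate discussions. The free energy of activation is the difference in Gibbs free energy between the transition state and the reactant, the quantity that enters the rate constant of the step. Here the step has a 38.6 kcal/mol barrier in free energy (harmonic, 1 atm) above the reactant at its lowest located minimum at ωB97M-V/def2-TZVP//B3LYP-D3(BJ)/def2-SVP in the gas phase. As a shift, going from electronic energy to free energy (harmonic, 1 atm) at B3LYP-D3(BJ)/def2-SVP in the gas phase moves the barrier, counted from the reactant at its lowest located minimum, by 0.8 kcal/mol, which counts as about the same.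

What happens when the low modes get their own treatment? The answer is a 37.7 kcal/mol barrier in free energy (low modes after Grimme, 1 atm) above the reactant at its lowest located minimum at ωB97M-V/def2-TZVP//B3LYP-D3(BJ)/def2-SVP in the gas phase. As a shift, going from electronic energy to free energy (low modes after Grimme, 1 atm) at B3LYP-D3(BJ)/def2-SVP in the gas phase moves the barrier, counted from the reactant at its lowest located minimum, by 0.1 kcal/mol, which counts as about the same.

That leaves the standard state. For the harmonic treatment, the other standard state brings a 38.6 kcal/mol barrier in free energy (harmonic, 1 M) above the reactant at its lowest located minimum at ωB97M-V/def2-TZVP//B3LYP-D3(BJ)/def2-SVP in the gas phase. With the low modes after Grimme, it brings a 37.7 kcal/mol barrier in free energy (low modes after Grimme, 1 M) above the reactant at its lowest located minimum at ωB97M-V/def2-TZVP//B3LYP-D3(BJ)/def2-SVP in the gas phase.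

Where does the step lead?

The step has a reaction energy of -18.3 kcal/mol in electronic energy between the minima at the two ends of the path at ωB97M-V/def2-TZVP//B3LYP-D3(BJ)/def2-SVP in the gas phase.

It also has a reaction energy of -22.6 kcal/mol in electronic energy between the minima at the two ends of the path at B3LYP-D3(BJ)/def2-SVP in the gas phase.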